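`C[C:5]1(C)[C:4](=O)[O:6][C@@H:3]1c1ccoc1>>C[C:5](C)=[CH:3]c1ccoc1.O=[C:4]=[O:6]`

`C[C:5]1(C)[C:4](=O)[O:6][C@H:3]1c1cccc([N+](=O)[O-])c1>>C[C:5](C)=[CH:3]c1cccc([N+](=O)[O-])c1.O=[C:4]=[O:6]`

As drawn, from left to right, either reaction is a loss of carbon dioxide from a beta-lactone ([2+2] cycloreversion to an alkene).

What stays the same in the 3-furyl member and the 3-nitrophenyl member is the reacting ring and everything on it, apart from one group. Each reactant is a beta-lactone: a four-membered ring of three carbons and one oxygen, with a carbonyl group at one ring carbon and two methyl groups on the neighbouring ring carbon. In the labels of the drawing, C4 is the carbonyl carbon, bonded to the ring oxygen O6 and to C5. C5 carries the two methyl groups and is bonded to C3, and C3 carries one hydrogen and closes the ring to O6. Two bonds break: C5-C4 and C3-O6. C5-C3 rises to a double bond, and O6-C4 rises to a double bond. The one group that differs stands on C3 itself, a reacting atom at one end of both C3-O6 and C5-C3. In the 3-furyl member it is a furan ring, attached through a ring carbon that has no bond to the furan oxygen. In the 3-nitrophenyl member it is a benzene ring with a nitro group meta to the attachment. The products of each member are carbon dioxide, which contains C4 and O6, and a trisubstituted alkene in which C5 keeps its two methyl groups and C3 keeps its hydrogen and the varied group.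

All barriers here are electronic energies from one level, B3LYP-D3(BJ)/def2-SVP; the two barriers have the same kind of zero: the reactant at its lowest located minimum; both media use one set of geometries, optimised in the gas phase; no lower barrier is named where the two lie within 1.0 kcal/mol.

The 3-furyl member's barrier stands at 32.6 kcal/mol and the 3-nitrophenyl member's at 38.9 kcal/mol in the gas phase; the gap is 6.3 kcal/mol, and the lower barrier is the 3-furyl member's.

In a conductor-like polarizable continuum model of toluene, the 3-furyl member has a barrier of 29.4 kcal/mol and the 3-nitrophenyl member one of 37.0 kcal/mol; between the two lies a gap of 7.6 kcal/mol, the 3-furyl member being the lower.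

With the change of medium the 3-furyl member's barrier moves by -3.2 kcal/mol and the 3-nitrophenyl member's by -1.9 kcal/mol; the gap, the 3-nitrophenyl member's barrier less the 3-furyl member's, goes from +6.3 kcal/mol to +7.6 kcal/mol: a move of 1.3 kcal/mol.

Among 196 counted pairs that 106 reactions of the class form, a gap moves by 0.8 kcal/mol in the median where a barrier moves by 2.2 kcal/mol (sizes alone), and by 1.6 kcal/mol or less in eight pairs of ten; 151 of the pairs have a gap that is called in the gas phase: in the conductor-like model of toluene the order is kept in 145 of these, turned round in none and too close to call in 6; the count takes in this pair too.

If a further pair of this class is in question, carry the gap over from the gas phase to the conductor-like model of toluene unchanged and allow 1.6 kcal/mol, which covers eight cases of ten; the barriers themselves move at least twice as far: 2.2 kcal/mol in the median against 0.8 kcal/mol; the 1.6 kcal/mol comes from the spread of the gaps' moves and says nothing of the error of the continuum model.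

This pair's gap moves by 1.3 kcal/mol, within the allowance of 1.6 kcal/mol; and the order stands: the lower barrier is the 3-furyl member's in the gas phase and in the conductor-like model of toluene.

How often such an estimate holds was counted on some computed cases of the class; for further cases it may hold less often.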